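`Brc1ccc(/[N:8]=[CH:5]/[CH:9]=[N+:4]=[N-:2])cc1`

The one bond that has to be made is N8-N2, and no bond has to be broken: `Brc1ccc(/[N:8]=[CH:5]/[CH:9]=[N+:4]=[N-:2])cc1>>Brc1ccc(-[n:8]2[n:2][n:4][cH:9][cH:5]2)cc1`. The step drawn here, read from left to right, is a ring closure of an alpha-diazoimine to a 1,2,3-triazole. The reactant is an open chain of five heavy atoms, running N2, N4, C9, C5, N8. N2 is the terminal nitrogen of the diazo group and bears the formal negative charge; N4, the central nitrogen of that group, bears the formal positive charge and is double-bonded to C9. C9 and C5 each carry one hydrogen and are joined by a single bond. C5 is double-bonded to N8, the imine nitrogen, which carries a phenyl ring with bromine in the para position. N8-N2 joins the two ends of the chain and closes a five-membered ring of N8, N2, N4, C9 and C5, with the aryl group on N8 and no formal charges. In a drawing with localised bonds, N8-C5 and N4-C9 drop to single bonds and C5-C9 rises to a double bond. The structures are the gas-phase ones throughout, and a solvent model is laid on them in single-point calculations; every barrier is taken from the reactant at its lowest located minimum; the level is B3LYP-D3(BJ)/def2-SVP throughout, and the kind of energy is electronic. This step's barrier is 8.4 kcal/mol in a conductor-like polarizable continuum model of acetonitrile and 7.7 kcal/mol in the SMD (solvation model based on density) continuum model of acetonitrile: a change of -0.7 kcal/mol. Across the 92 steps counted in this class, this change of model moves the barrier by -0.6 kcal/mol in the median; -0.7 kcal/mol to -0.4 kcal/mol covers eight of ten steps; this step, itself counted, lies at the lower edge of that span. Where a further step of this class comes in, its barrier in the conductor-like model of acetonitrile less 0.6 kcal/mol stands for the one in the SMD model of acetonitrile, in most cases within 0.2 kcal/mol, the farthest that the span runs from its median; the margin takes up the spread of the shift: how near a continuum model comes to a real solvent is another matter. Worked through for this step, 8.4 kcal/mol less 0.6 kcal/mol equals 7.8 kcal/mol; in the SMD model of acetonitrile the calculation finds 7.7 kcal/mol; the gap, 0.1 kcal/mol, lies inside the margin; had nothing been taken off, 0.7 kcal/mol would lie between the two.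

How often such an estimate holds was counted on some computed cases of the class; for further cases it may hold less often.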